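The bonds to be made and broken in `CC(C)O[C@H:9]1[CH:4]=[CH:1][CH2:6]1>>CC(C)O/[CH:9]=[CH:4]/[CH:1]=[CH2:6]` are C9-C6, which breaks, and C9-C4, C1-C6 and C4-C1, which change their order. The step drawn here, read from left to right, is an electrocyclic ring opening of a cyclobutene. The reactant, `CC(C)O[C@H:9]1[CH:4]=[CH:1][CH2:6]1`, is a four-membered carbon ring with one double bond, between C4 and C1. Each of these two alkene carbons carries one hydrogen. The other two ring atoms are saturated. C6 is a methylene carbon, joined to C1 and to C9. C9 is joined to C4 and to C6, and it carries one hydrogen and an isopropoxy group, bound through oxygen. That makes C9 a stereocentre, drawn with one defined configuration. The isopropyl part is a carbon with one hydrogen and two methyl groups; none of its bonds changes, and the carbon-oxygen bond at C9 stays in place as well. Nothing is added and nothing leaves: reactant and product are isomers. The single bond C9-C6 breaks, and with it the ring is lost. C4-C1 drops to a single bond. C9-C4 rises to a double bond, and C1-C6 rises to a double bond. What is new in the product, `[CH2:6]=[CH:1]/[CH:4]=[CH:9]/OC(C)C`, is an open chain of four carbons, a diene, with C9 and C6 as its two ends. C9 now bears the isopropoxy group and one hydrogen on a trans double bond as drawn, with the oxygen and C1 on opposite sides, and C6 is a terminal methylene. Counted from the reactant at its lowest located minimum; in this class one molecule passes through the saddle point; all at B3LYP-D3(BJ)/def2-SVP in the gas phase, the geometries and harmonic frequencies too. Vibrations keep half a quantum each even at absolute zero: the zero-point energy; its change on the way to the saddle point goes into the barrier. This reaction's barrier: 23.1 kcal/mol in electronic energy, 21.6 kcal/mol with zero-point energy; the correction is -1.5 kcal/mol. Over 208 counted reactions of the class: a median of -1.8 kcal/mol, -2.1 kcal/mol to -1.6 kcal/mol for four in five. For a further reaction of the class: its electronic barrier less 1.8 kcal/mol, margin 0.3 kcal/mol: enough in at least four of five counted reactions. 23.1 kcal/mol less 1.8 kcal/mol leaves 21.3 kcal/mol; computed: 21.6 kcal/mol; the gap, 0.3 kcal/mol, lies inside the margin.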